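Two bonds have to form and one has to break in `N#CCCC[C:4](CCCC#N)=[O+:5][O-:6].[NH3:2]>>N#CCCC[C:4](CCCC#N)([O:5][OH:6])[NH2:2]`: C4-N2 and O6-H2 are the new bonds, and N2-H2 is lost. The step drawn here, read from left to right, is an addition of an N-H bond across a carbonyl oxide. Partner A is `N#CCCC[C:4](CCCC#N)=[O+:5][O-:6]`, which bears C4, O5 and O6, and partner B is `[NH3:2]`, which bears N2 and H2.

Now look at what sits around the reacting atoms. C4 carries two identical chains, each three methylene groups long and capped by a cyano group. O5 bears a formal plus charge and O6 a formal minus charge. In the product, C4-O5 drops to a single bond.

What should you ask of this step? How far has each bond come at the saddle point? Which partner gives up electrons? What does it cost to bend each partner into shape? And how high is the barrier?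

Begin with the geometry. The optimised structure of the saddle point has lengths of 2.01 Å for C4-N2 and 1.80 Å for O6-H2 and 1.06 Å for N2-H2 at the transition state. Now compare the ends of the path, with an N2-H2 distance of 1.03 Å at the reactant end of the path on one side and, on the other, a C4-N2 distance of 1.46 Å at the product end of the path and an O6-H2 distance of 0.98 Å.

How far has each bond travelled? Here, the bond orders are of Wiberg's kind, in the IAO basis and the charges are IAO charges, at B3LYP-D3(BJ)/def2-SVP. In those terms, C4-N2 stands at 38% of its change in bond order at the transition state, O6-H2 stands at 12% of its change in bond order, and N2-H2 stands at 13% of its change in bond order. Where does that place the saddle point between the two ends? On average the three forming and breaking bonds stand at 21% of their change in bond order, and the transition state is early. Do the bonds change in separate stages? Along the path the bonds change in one stage. As for their sequence, along the path N2-H2 lags behind C4-N2.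

Which way does the charge go? Partner B has given up 0.23 e of charge at the transition state, and partner A has taken up 0.23 e of charge at the transition state. Look at the attacking atom itself: N2 carries -0.72 e on N2 at the reactant end of the path and -0.56 e on N2 at the transition state. Which pairing of frontier orbitals has the narrower gap? The gap from the HOMO of partner B to the LUMO of partner A at B3LYP-D3(BJ)/def2-SVP, 4.7 eV, is smaller than the gap from the HOMO of partner A to the LUMO of partner B at B3LYP-D3(BJ)/def2-SVP, 7.9 eV.

Now turn to the energies. The setting, unless another is named: enthalpy, ωB97M-V/def2-TZVP//B3LYP-D3(BJ)/def2-SVP, the gas phase, with a barrier measured from the complex of the two partners. What does the bending cost each partner? The electronic distortion energy of partner A at B3LYP-D3(BJ)/def2-SVP in the gas phase, 15.7 kcal/mol, is larger than that of partner B, 1.9 kcal/mol. Against that cost stands an electronic interaction energy of -23.3 kcal/mol between the two distorted partners at the transition state at B3LYP-D3(BJ)/def2-SVP in the gas phase.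

How high is the pass, then? The calculation gives a 5.4 kcal/mol barrier above the complex of the two partners, in enthalpy at ωB97M-V/def2-TZVP//B3LYP-D3(BJ)/def2-SVP in the gas phase. And where does the step end? It arrives at a reaction energy that comes to -30.7 kcal/mol between the minima at the two ends of the path, in enthalpy at ωB97M-V/def2-TZVP//B3LYP-D3(BJ)/def2-SVP in the gas phase.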